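As someone who makes molecules, I start with the drawing: `FC(F)(F)C1(C(F)(F)F)CC[C:3](=[O+:1][O-:4])CC1>>FC(F)(F)C1(C(F)(F)F)CC[C:3]2(CC1)[O:4][O:1]2`. The ring has six members. Two trifluoromethyl groups share one ring carbon, the one across the ring from C3, and two methylene groups flank C3 itself. All the reacting atoms hang on C3: it is double-bonded to O1, which carries a formal positive charge, and O1 holds O4, which carries a formal negative charge.

As drawn, from left to right, this step is a closure of a carbonyl oxide to a dioxirane.

One new bond has to form, C3-O4. C3-O1 drops to a single bond. The bond between the two oxygens stands on both sides of the drawing. The product carries a three-membered ring of one carbon and two oxygens, and both formal charges are gone.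

That leaves plain questions for the calculation, and one note on terms: by bond order is meant the Wiberg bond order in the IAO basis, by charge the IAO charge. How close has O4 come to C3 at the saddle point? How much of each bond has changed there? Which end changes its charge on the way? How high is the climb, and where does the step end?

Take the distance for the new bond. The saddle point shows a C3-O4 distance of 2.02 Å at the transition state, and the finished ring has a C3-O4 distance of 1.40 Å at the product end of the path. The bond orders at that same point are C3-O4 with a bond order of 0.35 at the transition state and C3-O1 with a bond order of 1.36. C3-O4 stands at 7% of its change in bond order. This is an early transition state. The path runs in one stage.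

Now the charges on the two atoms joining up. The carbon has 0.29 e on C3 at the reactant end of the path, and then 0.43 e on C3 at the transition state. The oxygen has -0.45 e on O4 at the reactant end of the path, and then -0.44 e on O4 at the transition state.

Next comes the cost of getting there. The setting, unless another is named: electronic energy, B3LYP-D3(BJ)/def2-SVP, the gas phase, with a barrier measured from the reactant at its lowest located minimum. Does the height of the climb depend on the method used? On the geometries optimised at B3LYP-D3(BJ)/def2-SVP, the saddle point's and those of the minima on both sides, the barrier in electronic energy above the reactant at its lowest located minimum in the gas phase comes to 22.2 kcal/mol at B3LYP-D3(BJ)/def2-SVP, 22.0 kcal/mol at M06-2X/6-31G(d), 22.0 kcal/mol at M06-2X/def2-TZVP and 22.3 kcal/mol at ωB97X-D/6-311+G(d,p). And what happens once a continuum solvent surrounds the molecule? Going from the gas phase to the SMD (solvation model based on density) continuum model of toluene at B3LYP-D3(BJ)/def2-SVP, in electronic energy, moves the barrier, counted from the reactant at its lowest located minimum, by 0.5 kcal/mol: the two values count as about the same.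

Where does the step end? The closed ring sits at the far side of the path, with a reaction energy that comes to -21.4 kcal/mol in electronic energy between the reactant and the product, each at its lowest located minimum at B3LYP-D3(BJ)/def2-SVP in the gas phase.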